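`C[C:1]1=[CH:5][CH:4]=[CH:3]C1.O=C/[CH:8]=[CH:7]/Cl`

Student: If I quote a barrier for this cycloaddition, how does the number differ from one level of theory to another?

Tutor: Begin with the ring of atoms in which the bonds change. At the saddle point the reacting atoms C1, C5, C4, C3, C7 and C8 form a ring of six atoms, and the shape is exo, with the aldehyde carbonyl s-cis to the C8-C7 double bond. The diene is `C[C:1]1=[CH:5][CH:4]=[CH:3]C1`, a five-membered carbocycle in which C1 carries a methyl group. Its partner is `O=C/[CH:8]=[CH:7]/Cl`, where C8 bears the aldehyde group and C7 bears the chlorine. Read the changes off the drawn structures. C1-C8 forms and C3-C7 forms. C1-C5 drops to a single bond, C4-C3 drops to a single bond, and C8-C7 drops to a single bond. C5-C4 rises to a double bond. The product is the bicycle `C[C@@]12C=C[C@@H](C1)[C@H](Cl)[C@H]2C=O`.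

Now we need an energy, and an energy needs a convention. In what I say next, barriers are counted from the separated molecules; unless something else is named they are given in electronic energy, in the gas phase, at B3LYP-D3(BJ)/def2-SVP. The saddle point and the minima on both sides were optimised at that level; each other level is a single point on those structures.

How high is the climb at the geometry's own level? The optimised structures yield a 6.4 kcal/mol barrier in electronic energy above the separated molecules at B3LYP-D3(BJ)/def2-SVP in the gas phase. What lies on the product side? There the computation arrives at a reaction energy in electronic energy between the separate, relaxed molecules of the two sides at B3LYP-D3(BJ)/def2-SVP in the gas phase that comes to -26.6 kcal/mol.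

What remains when the dispersion term is left out? In that case we have a 17.4 kcal/mol barrier in electronic energy above the separated molecules at B3LYP/def2-SVP//B3LYP-D3(BJ)/def2-SVP in the gas phase. Put as a shift, at B3LYP-D3(BJ)/def2-SVP, in electronic energy, the D3(BJ) dispersion term lowers the barrier, counted from the separated molecules, by 11.0 kcal/mol.

Next comes a level with another name. What does it say of the same climb? The single points give an 8.3 kcal/mol barrier in electronic energy above the separated molecules at PBE0-D3(BJ)/def2-TZVP//B3LYP-D3(BJ)/def2-SVP in the gas phase. Against the geometry's own level, in electronic energy in the gas phase, the change from B3LYP-D3(BJ)/def2-SVP to PBE0-D3(BJ)/def2-TZVP//B3LYP-D3(BJ)/def2-SVP raises the barrier, counted from the separated molecules, by 1.8 kcal/mol. The two sides are separated by a reaction energy in electronic energy between the separate, relaxed molecules of the two sides at PBE0-D3(BJ)/def2-TZVP//B3LYP-D3(BJ)/def2-SVP in the gas phase that comes to -29.9 kcal/mol.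

Two levels are left, and they share their first name while the basis set differs. Take one of the two now. For it the result is a 15.2 kcal/mol barrier in electronic energy above the separated molecules at ωB97X-D/def2-TZVP//B3LYP-D3(BJ)/def2-SVP in the gas phase. As a shift, in electronic energy in the gas phase, the change from B3LYP-D3(BJ)/def2-SVP to ωB97X-D/def2-TZVP//B3LYP-D3(BJ)/def2-SVP raises the barrier, counted from the separated molecules, by 8.8 kcal/mol.

And with the other basis set? Here the computed value is a 12.4 kcal/mol barrier in electronic energy above the separated molecules at ωB97X-D/6-311+G(d,p)//B3LYP-D3(BJ)/def2-SVP in the gas phase. To close the round, in electronic energy in the gas phase, the change from B3LYP-D3(BJ)/def2-SVP to ωB97X-D/6-311+G(d,p)//B3LYP-D3(BJ)/def2-SVP raises the barrier, counted from the separated molecules, by 6.0 kcal/mol.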